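`CC(=O)OC[C:3](=[CH2:1])[CH-:7][N+:5]#[C:8]C`

Bonds to make and break, by label: C8-C1, C7-C3, C8-N5, C3-C1 and C7-N5, all in `CC(=O)OC[C:3](=[CH2:1])[CH-:7][N+:5]#[C:8]C>>CC(=O)OC[C:3]1=[CH:7][N:5]=[C:8](C)[CH2:1]1`. The step drawn here, read from left to right, is a 1,5-electrocyclisation of a C-vinyl nitrile ylide.

Notes on the left side: the reactant is an open chain with no ring in it. C8 carries a methyl group and is triple-bonded to N5, which bears a formal plus charge. N5 is single-bonded to C7, a carbon with one hydrogen and a formal minus charge. C7 is single-bonded to C3, and C3 is double-bonded to C1, a terminal methylene with two hydrogens. C3 also carries a side chain: a methylene linked through oxygen to an acetyl group, so an acetate ester. No bond of that side chain changes. Reading along the backbone gives C1, C3, C7, N5 and C8, five atoms in a row, with C1 and C8 at its two ends.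

Now the changes. C8-C1 forms, and it is the one new bond; no bond breaks. C3-C1 drops to a single bond. C7-C3 rises to a double bond. C8-N5 drops to a double bond. C7-N5 is drawn as a single bond on both sides of the arrow. The new bond joins the two ends of the backbone, so a five-membered ring closes, made of C1, C3, C7, N5 and C8. In that ring C1 is a methylene, C8 keeps its methyl group, C3 keeps the ester side chain and C7 keeps its hydrogen. The product as drawn carries no formal charges.

On geometries from B3LYP-D3(BJ)/def2-SVP throughout: electronic energies in the gas phase, with barriers from the reactant at its lowest located minimum. From B3LYP-D3(BJ)/def2-SVP to B3LYP-D3(BJ)/def2-TZVP this step's barrier goes from 16.1 kcal/mol to 14.5 kcal/mol: by -1.6 kcal/mol. Among the 66 steps of its class computed alike the median move is -0.7 kcal/mol; between -1.2 kcal/mol and -0.5 kcal/mol lie eight of ten: this step lies under the lower end of that span. Add the class's median to a barrier at B3LYP-D3(BJ)/def2-SVP: in eight of ten or more of these steps the sum lay within 0.5 kcal/mol of the barrier at B3LYP-D3(BJ)/def2-TZVP; on a next step of the class allow for as much. This step's own sum, 15.4 kcal/mol, misses its barrier at B3LYP-D3(BJ)/def2-TZVP by 0.9 kcal/mol: more than the allowance; without the median added the miss is 1.6 kcal/mol; this step is one of the 66 steps counted.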